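Which bonds have to be made and broken in `C[N:2]([C:6](c1ccccc1Cl)=[O:5])[SiH:3](C)C>>C/[N:2]=[C:6](\c1ccccc1Cl)[O:5][SiH:3](C)C`? Si3-O5 forms and Si3-N2 breaks.

As drawn, from left to right, this step is a 1,3-shift of a silyl group from nitrogen to oxygen.

What is the starting molecule? The reactant `CN(C(=O)c1ccccc1Cl)[SiH](C)C` is an amide with a silyl group on its nitrogen.

What sits at the reacting atoms? N2 carries three groups: a methyl group, the silicon Si3 and the carbonyl carbon C6. Si3 bears one hydrogen and two methyl groups. C6 is double-bonded to O5 and also bears a six-membered benzene ring, with a chlorine on the ring carbon next to the point of attachment. O5 has C6 as its only neighbour.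

How are the two ends of the shift related? In the reactant, N2 and C6 stand between Si3 and O5 in a chain of four atoms.

What is new in the product? The product `C/[N:2]=[C:6](/[O:5][SiH:3](C)C)c1ccccc1Cl` is a silyl imidate. N2-C6 rises to a double bond and C6-O5 drops to a single bond. O5 now bears the silicon, and N2 has only C6 and its methyl group as neighbours.

Electronic energies in the gas phase, barriers from the reactant at its lowest located minimum; both levels on geometries from B3LYP-D3(BJ)/def2-SVP.

From B3LYP-D3(BJ)/def2-SVP to B3LYP-D3(BJ)/def2-TZVP this step's barrier goes from 16.0 kcal/mol to 15.6 kcal/mol: by -0.4 kcal/mol. Its class, 185 steps computed alike, has a median of -0.5 kcal/mol for that change, with eight of ten from -0.9 kcal/mol to -0.2 kcal/mol: this step lies inside that span. For a next step computed alike expect the barrier at B3LYP-D3(BJ)/def2-TZVP within 0.4 kcal/mol of its barrier at B3LYP-D3(BJ)/def2-SVP plus the class's median: in the class itself that held for eight of ten or more of the steps. With nothing added this step's barrier at B3LYP-D3(BJ)/def2-SVP lies 0.4 kcal/mol from the one at B3LYP-D3(BJ)/def2-TZVP; the class's median brings it to 15.5 kcal/mol, which is 0.1 kcal/mol off: within the allowance. This step belongs to the 185 steps counted.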